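Note to self on this pair of ketenes. What the forecaster could see: the two structures, the bonds that change, the level, the medium and the question asked. What it could not see: any number from the calculation. Everything in the forecast below comes from the drawings alone, and I want to keep that apart from what was computed.

The step as drawn: `CC[CH:4]=[C:6]=O.CC(C)(C)C=[C:7]=[O:9]>>CC[C@H:4]1[C:6](=O)[O:9]/[C:7]1=C\C(C)(C)C`. The step drawn here, read from left to right, is a [2+2] cycloaddition of two ketenes to a 4-alkylidene beta-lactone (the diketene type). Partner A is `CC[CH:4]=[C:6]=O`, which bears C4 and C6, and partner B is `CC(C)(C)C=[C:7]=[O:9]`, which bears C7 and O9.

Reading the drawing atom by atom. In partner A, C4 carries the ethyl group and a hydrogen and is doubly bonded to C6, and C6 is doubly bonded to its oxygen. In partner B, C7 is doubly bonded to O9 on one side and on the other to the carbon that carries the tert-butyl group. Two bonds form: C4-C7 and C6-O9. C4-C6 drops to a single bond, and so does C7-O9. The product as drawn holds a four-membered ring with one oxygen in it. In the product C6 keeps its own oxygen as a carbonyl group, and C7 keeps its double bond to the carbon with the tert-butyl group, which now stands outside the ring. The ethyl group stays on C4.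

The forecaster reasoned in terms of roles. It thought that C4 would be the nucleophilic end of its cumulene. It judged that C7 would be the electrophilic carbon of partner B. The forecaster argued that the two new bonds should form out of step because one partner would bring a nucleophilic carbon and the other an electrophilic one. It expected C4-C7 to be largely made at the transition state. C6-O9 should still be long there, with O9 only beginning to swing in. The forecaster thought that the tert-butyl group next to C7 would make the approach somewhat more costly. It expected that group to push the barrier up. The forecaster concluded that the transition state should be central overall, since one bond would be largely made and the other hardly begun. It guessed one figure for the barrier and one for each of the two lengths.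

Now the calculation, item by item. Start with the convention for everything below. Barriers are counted from the complex of the two partners; unless something else is named they are given in electronic energy, in the gas phase, at ωB97M-V/def2-TZVP//B3LYP-D3(BJ)/def2-SVP.

Then the frontier orbitals. Partner A comes with the HOMO of partner A at -6.3 eV at B3LYP-D3(BJ)/def2-SVP and the LUMO of partner A at -1.0 eV at B3LYP-D3(BJ)/def2-SVP. Partner B comes with the HOMO of partner B at -6.2 eV at B3LYP-D3(BJ)/def2-SVP and the LUMO of partner B at -1.0 eV at B3LYP-D3(BJ)/def2-SVP. The gap from the HOMO of partner A to the LUMO of partner B at B3LYP-D3(BJ)/def2-SVP, 5.3 eV, and the gap from the HOMO of partner B to the LUMO of partner A at B3LYP-D3(BJ)/def2-SVP, 5.2 eV, are about the same.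

Next the overall balance of the step, which is a reaction energy in electronic energy between the minima at the two ends of the path at ωB97M-V/def2-TZVP//B3LYP-D3(BJ)/def2-SVP in the gas phase that comes to -27.7 kcal/mol. Now the climb to the saddle point. With the saddle point and the minima on both sides kept as optimised at B3LYP-D3(BJ)/def2-SVP, the barrier in electronic energy above the complex of the two partners in the gas phase comes to 21.1 kcal/mol at B3LYP-D3(BJ)/def2-SVP, 20.4 kcal/mol at B3LYP-D3(BJ)/6-31G(d), 21.8 kcal/mol at M06-2X/def2-TZVP, 22.2 kcal/mol at ωB97X-D/6-311+G(d,p) and 21.0 kcal/mol at ωB97M-V/def2-TZVP. The blind forecast of 26.0 kcal/mol for the barrier in electronic energy above the complex of the two partners at ωB97M-V/def2-TZVP//B3LYP-D3(BJ)/def2-SVP in the gas phase lies 5.0 kcal/mol over the calculated value.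

On to the geometry, one new bond at a time. In the ring, the path ends with C4-C7 measuring 1.51 Å at the product end of the path. At the saddle point the optimised structure has C4-C7 measuring 1.68 Å at the transition state. The forecast of 1.95 Å for C4-C7 is 0.27 Å longer than the calculated value. The ring closure on the oxygen side ends with C6-O9 measuring 1.39 Å at the product end of the path. The saddle-point geometry gives C6-O9 measuring 2.44 Å at the transition state. The forecast of 2.45 Å for C6-O9 is 0.01 Å longer than the calculated value and counts as a hit.

Now the electronic side of the same structure. By bond order is meant the Wiberg bond order in the IAO basis, by charge the IAO charge, at B3LYP-D3(BJ)/def2-SVP. The two new bonds carry a bond order of 0.68 for C4-C7 at the transition state and a bond order of 0.13 for C6-O9. The two bonds drawn double in the partners carry a bond order of 1.21 for C4-C6 and a bond order of 1.45 for C7-O9.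

Charge next. Partner A has given up 0.47 e of charge at the transition state, and partner B has taken up 0.47 e of charge at the transition state. The oxygen O9 shows a charge of -0.29 e on O9 at the reactant end of the path and a charge of -0.56 e on O9 at the transition state. The carbon C4 shows a charge of -0.36 e on C4 at the reactant end of the path and a charge of -0.20 e on C4 at the transition state.

How far has each new bond come? C4-C7 has covered 69% of the way to its product bond order, and C6-O9 has covered 13% of the way to its product bond order. On average the two forming bonds stand at 41% of their change in bond order. The path runs in one stage. The blind forecast that the transition state would be central holds: this is a central transition state.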